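The structures in `CC(C)/[CH:7]=[CH:4]/[CH2:1][O:5][C:6]#[N:2]>>CC(C)[C@@H:7]([CH:4]=[CH2:1])[N:2]=[C:6]=[O:5]` place an isopropyl group on C7, and that carbon is one end of the double bond C4-C7. C4 carries one hydrogen and links C7 to the methylene carbon C1. C1 is bonded to O5, and O5 is bonded to C6, the carbon of the cyano group, whose triple bond runs to N2. Read along the chain, the six atoms C7, C4, C1, O5, C6 and N2 stand in a row, with the isopropyl group at the C7 end and a bare nitrogen at the other. N2 carries no substituent in the reactant, and its one partner there is C6.

The product joins the two ends of that row. C7 keeps the isopropyl group and its hydrogen, and it also bears N2 and a vinyl group made of C4 and C1. With four different substituents, C7 is a stereocentre as drawn, whereas in the reactant it is an alkene carbon. C6 keeps both its neighbours, N2 and O5, and the three atoms now make up an isocyanate group in which O5 is the terminal atom. None of the bonds of the isopropyl group changes. The calculation finds that at the saddle point of this step the reacting atoms form a ring of six atoms: C1, C4, C7, N2, C6 and O5.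

No structure was relaxed in a solvent: each number there rests on single points at the gas-phase geometries and is set against the gas phase; energies are electronic, at B3LYP-D3(BJ)/def2-SVP, the barrier counted from the minimum at the reactant end of the path; 0.5 kcal/mol or less counts as about the same. The calculation gives this step a barrier of 13.1 kcal/mol in the gas phase. In acetonitrile the conductor-like model lowers the barrier by 1.1 kcal/mol and SMD lowers it by 1.5 kcal/mol. In toluene the conductor-like model lowers the barrier by 0.5 kcal/mol and SMD lowers it by 0.7 kcal/mol: the first counts as about the same as in the gas phase. Acetonitrile leaves the barrier 0.6 kcal/mol below where toluene leaves it, both in the conductor-like model. The charges are IAO charges. The labelled atoms are the methylene carbon C1, the alkene carbons C4 and C7, the oxygen O5, the cyano carbon C6 and the nitrogen N2, and at them N2-C7 forms, O5-C1 breaks, C6-O5 rises to a double bond, C1-C4 rises to a double bond, N2-C6 drops to a double bond and C4-C7 drops to a single bond. Signs aside, the labelled atoms bear 0.27 e more charge at the transition state than at the reactant end of the path. In every 100 steps computed alike whose labelled atoms bear over 0.10 e more charge, signs aside, at the transition state, acetonitrile in the conductor-like model lowers the barrier in 64, raises it in 16 and leaves it about the same in 20: this step belongs to the 64 with the lower barrier; in SMD acetonitrile lowers this step's barrier.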